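The bonds to be made and broken can be read from the labelled step `C/[CH:7]=[CH:1]\N[O:8][CH:2]=O>>C[C@H:7]([CH:2]=O)[C@H:1]1N[O:8]1`: C2-C7 and C1-O8 form, C2-O8 breaks, and C1-C7 drops to a single bond. The bonds that change in this step: a carbon-carbon bond forms, a carbon-oxygen bond forms, a carbon-oxygen bond breaks and a carbon-carbon double bond becomes a single bond; the members of its class, steps that start from one molecule, drawn from a public data set and recomputed here, share this pattern. Membership goes by the changing bonds and by which of them share an atom, not by what else the molecule bears; the largest member has 10 non-hydrogen atoms. The reactant is an open chain with no ring and no formal charge. C7 carries a methyl group and one hydrogen and is joined by the double bond to C1, which carries one hydrogen and the nitrogen; as drawn, the methyl group and the nitrogen stand cis across that double bond. The nitrogen bears one hydrogen and is singly bonded to O8. O8 is the ester oxygen of a formate, with C2 as its carbonyl carbon, and C2 bears one hydrogen and a doubly bonded oxygen. At the saddle point the reacting atoms C1, C7, C2 and O8 form a ring of four atoms. The product holds a new three-membered ring of C1, the nitrogen and O8, an oxaziridine. C7 now bears the methyl group, one hydrogen, ring carbon C1 and C2, which is an aldehyde carbon. C1 and C7 are stereocentres as drawn, each with a defined configuration. Counted from the minimum at the reactant end of the path: electronic energies, gas phase, geometries from B3LYP-D3(BJ)/def2-SVP throughout. At M06-2X/def2-TZVP this step's barrier is 71.7 kcal/mol, at ωB97M-V/def2-TZVP 68.7 kcal/mol: a move by -3.0 kcal/mol. Its class, 125 steps computed alike, has a median of -2.7 kcal/mol for that change, with eight of ten from -3.8 kcal/mol to -1.8 kcal/mol: this step lies inside that span. For a next step computed alike expect the barrier at ωB97M-V/def2-TZVP within 1.1 kcal/mol of its barrier at M06-2X/def2-TZVP plus the class's median: in the class itself that held for eight of ten or more of the steps. This step itself: 71.7 kcal/mol at M06-2X/def2-TZVP against 68.7 kcal/mol at ωB97M-V/def2-TZVP, 3.0 kcal/mol apart; with the median added 69.0 kcal/mol, 0.3 kcal/mol apart: within the allowance. The 125 steps counted include this step.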